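The bonds to look at in `COC(=O)O[c:2]1nc[cH:8][n:9][n:1]1.COCC[C:4]#[CH:5]>>COCC[c:4]1[c:2](OC(=O)OC)nc[cH:8][cH:5]1.[N:9]#[N:1]` are C2-C4 and C8-C5, which form, and C2-N1 and N9-C8, which break. The left-hand ring is a six-membered ring with three nitrogens; C2 carries the methyl carbonate group, and C8 carries a hydrogen. The alkyne has a methoxyethyl chain on C4 and a hydrogen on C5. So the chain-bearing carbon joins the carbonate-bearing carbon, the terminal alkyne carbon joins C8, and N1 and N9 leave as dinitrogen. What remains is a pyridine ring, with the chain on C4 and the carbonate group on C2, and those two carbons are neighbours.

Draw in C2-C4 and C8-C5 while C2-N1 and N9-C8 are still there, and the drawing is a bicyclic adduct with N1 and N9 as one of its bridges. Anyone planning a synthesis around this step wants to know a few things. Does the path stop at that adduct? How high is the climb from the separated molecules, and how much energy does the whole change release?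

The step drawn here, read from left to right, is a Diels-Alder reaction of a triazine or pyridazine with an alkyne in which dinitrogen leaves in the same kinetic step. From the saddle point the path followed at this level leads down to the aromatic ring and dinitrogen and passes the bicyclic adduct's geometry without stopping at a minimum.

The saddle point and the minima on both sides were optimised at B3LYP-D3(BJ)/def2-SVP, and every other level here is a single point on those geometries. For the energies, the level is B3LYP-D3(BJ)/def2-SVP in the gas phase, the energies are given in electronic energy and a barrier is counted from the separated molecules, unless something else is named. This saddle point carries a barrier of 20.0 kcal/mol in electronic energy above the separated molecules at B3LYP-D3(BJ)/def2-SVP in the gas phase. The whole change comes to a -102.5 kcal/mol reaction energy in electronic energy between the separate, relaxed molecules of the two sides at B3LYP-D3(BJ)/def2-SVP in the gas phase.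

How far does each number differ from level to level? Take the basis set next and keep the functional. On the same geometries the calculation then gives a barrier of 19.0 kcal/mol in electronic energy above the separated molecules at B3LYP-D3(BJ)/6-31G(d)//B3LYP-D3(BJ)/def2-SVP in the gas phase. For the whole change it gives a -102.8 kcal/mol reaction energy in electronic energy between the separate, relaxed molecules of the two sides at B3LYP-D3(BJ)/6-31G(d)//B3LYP-D3(BJ)/def2-SVP in the gas phase.

Now change the functional and the basis set both. The saddle point then carries a barrier of 25.4 kcal/mol in electronic energy above the separated molecules at ωB97X-D/6-311+G(d,p)//B3LYP-D3(BJ)/def2-SVP in the gas phase. The whole change there comes to a -103.0 kcal/mol reaction energy in electronic energy between the separate, relaxed molecules of the two sides at ωB97X-D/6-311+G(d,p)//B3LYP-D3(BJ)/def2-SVP in the gas phase. Going from B3LYP-D3(BJ)/def2-SVP to ωB97X-D/6-311+G(d,p)//B3LYP-D3(BJ)/def2-SVP, in electronic energy in the gas phase, raises the barrier, counted from the separated molecules, by 5.4 kcal/mol.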